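In `[H]/[N:2]=[CH:1]\NC.C[C:5]1([NH2:4])C[CH2:6]1>>[H]/[N:4]=[C:5](\C)C[CH2:6][CH:1](NC)[NH2:2]`, the bonds to be made are C6-C1 and H4-N2, and the bonds to be broken are C5-C6 and N4-H4. The bonds that change in this step: a carbon-carbon bond forms, a hydrogen-nitrogen bond forms, a carbon-carbon bond breaks, a hydrogen-nitrogen bond breaks, a carbon-nitrogen single bond becomes a double bond and a carbon-nitrogen double bond becomes a single bond; the members of its class, steps that start from two molecules, drawn from a public data set and recomputed here, share this pattern. The sorting looks at the changing bonds and at which of them share an atom, at nothing beyond in the molecules; the members hold up to 10 non-hydrogen atoms.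

The amidine `[H]/[N:2]=[CH:1]\NC` carries at C1 one hydrogen, a methylamino group and the double bond to N2, and N2 bears one hydrogen. The amine `C[C:5]1([NH2:4])C[CH2:6]1` is built on a three-membered ring of C5, C6 and one unlabelled methylene carbon. C5 bears a methyl group and the amino nitrogen N4, which holds H4 and one further hydrogen, and C6 is a ring methylene group with two hydrogens. C5-C6 is a bond of that ring, and its loss opens the ring. C5-N4 rises to a double bond, and C1-N2 drops to a single bond. The reacting atoms C1, N2, H4, N4, C5 and C6 form a ring of six atoms at the saddle point. The product is an open chain joined through the new C6-C1 bond, with the unlabelled methylene carbon between C5 and C6. C1 now bears one hydrogen, the methylamino group, C6 and an amino group, N2, with the former H4 on it. C5 is an imine carbon bearing the methyl group, and N4 is an imine nitrogen with one hydrogen.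

Measured from the separated molecules, the two barriers share one level, B3LYP-D3(BJ)/def2-SVP in the gas phase, which also gave geometries and harmonic frequencies; in this class two molecules meet at the saddle point. The energy that vibrations keep at absolute zero, the zero-point energy, differs between starting point and saddle point: that difference is added to the electronic barrier. This step's barrier is 41.4 kcal/mol in electronic energy and 39.1 kcal/mol with zero-point energy: a correction of -2.3 kcal/mol. Counted over 91 of the class's steps, the correction has a median of -1.6 kcal/mol; the middle four fifths reach from -3.0 kcal/mol to -0.1 kcal/mol; the step told here lies inside that range. With 1.6 kcal/mol taken off, the electronic barrier met the barrier with zero-point energy within 1.5 kcal/mol in at least four of five counted steps; the same serves for a further step of the class. Here: 39.8 kcal/mol with the median correction, 39.1 kcal/mol by the calculation: 0.7 kcal/mol apart, inside the margin.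

How often such an estimate holds was counted on some computed cases of the class; for further cases it may hold less often.

This step's electronic barrier is better taken from ωB97M-V/def2-TZVP, which on the same geometries gives 52.2 kcal/mol.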